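`C1CC(/[CH:7]=[CH:1]\[O:4][CH2:6][CH:5]=[CH2:9])C1`

Two bonds decide this rearrangement: C7-C9 forms and O4-C6 breaks. The reactant, `C1CC(/[CH:7]=[CH:1]\[O:4][CH2:6][CH:5]=[CH2:9])C1`, carries a cyclobutyl ring on C7, which is doubly bonded to C1. C1 is joined through the ether oxygen O4 to the methylene carbon C6, and C6 leads on to C5 and to the terminal methylene carbon C9. The product, `C1CC([C@@H:7]([CH2:9][CH:5]=[CH2:6])[CH:1]=[O:4])C1`, is an aldehyde in which C7 has become a stereocentre that bears the cyclobutyl ring, the formyl group and the allyl chain.

The drawn structures show four further changes. C1-O4 rises to a double bond, and C6-C5 rises to a double bond. C7-C1 drops to a single bond, and C5-C9 drops to a single bond. The cyclobutyl ring takes no part in any of them.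

At the saddle point the reacting atoms C7, C1, O4, C6, C5 and C9 form a ring of six atoms, in a boat shape. The saddle point and the minima on both sides were optimised at B3LYP-D3(BJ)/def2-SVP in the gas phase, and every other level discussed below is a single point on those geometries.

Two questions are then open for this case. How far does the barrier differ when these structures are evaluated at one of the other three levels, and in which direction? And what does the same comparison give for the reaction energy? On the convention used throughout: barriers are counted from the reactant at its lowest located minimum; unless something else is named they are given in electronic energy, in the gas phase, at B3LYP-D3(BJ)/def2-SVP.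

The shifts are taken with the basis set changed and then with the functional changed. For the basis set, going from B3LYP-D3(BJ)/def2-SVP to B3LYP-D3(BJ)/def2-TZVP//B3LYP-D3(BJ)/def2-SVP, in electronic energy in the gas phase, lowers the barrier, counted from the reactant at its lowest located minimum, by 1.3 kcal/mol. Among the two remaining levels, going from B3LYP-D3(BJ)/def2-SVP to PBE0-D3(BJ)/def2-SVP//B3LYP-D3(BJ)/def2-SVP, in electronic energy in the gas phase, raises the barrier, counted from the reactant at its lowest located minimum, by 3.6 kcal/mol. For the last of them, going from B3LYP-D3(BJ)/def2-SVP to ωB97X-D/def2-SVP//B3LYP-D3(BJ)/def2-SVP, in electronic energy in the gas phase, raises the barrier, counted from the reactant at its lowest located minimum, by 7.4 kcal/mol.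

The barriers themselves stand in the same order of levels: with the saddle point and the minima on both sides kept as optimised at B3LYP-D3(BJ)/def2-SVP, the barrier in electronic energy above the reactant at its lowest located minimum in the gas phase comes to 29.7 kcal/mol at B3LYP-D3(BJ)/def2-SVP, 28.4 kcal/mol at B3LYP-D3(BJ)/def2-TZVP, 33.3 kcal/mol at PBE0-D3(BJ)/def2-SVP and 37.1 kcal/mol at ωB97X-D/def2-SVP. What is shown by these values concerns four levels and one boat-shaped saddle point, and nothing beyond that.

The reaction energies complete the account. The optimisation level yields a -17.9 kcal/mol reaction energy in electronic energy between the separate, relaxed molecules of the two sides at B3LYP-D3(BJ)/def2-SVP in the gas phase. With the basis set changed, the computed value is a -16.9 kcal/mol reaction energy in electronic energy between the separate, relaxed molecules of the two sides at B3LYP-D3(BJ)/def2-TZVP//B3LYP-D3(BJ)/def2-SVP in the gas phase. The third level in the series returns a -19.0 kcal/mol reaction energy in electronic energy between the separate, relaxed molecules of the two sides at PBE0-D3(BJ)/def2-SVP//B3LYP-D3(BJ)/def2-SVP in the gas phase. The fourth level assigns the step a -20.3 kcal/mol reaction energy in electronic energy between the separate, relaxed molecules of the two sides at ωB97X-D/def2-SVP//B3LYP-D3(BJ)/def2-SVP in the gas phase.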